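How far does the barrier of the step `C[S@@:4](=[O:2])[CH2:3]/[CH:9]=[CH:5]/c1ccccc1F>>C[S:4][O:2][C@@H:5](c1ccccc1F)[CH:9]=[CH2:3]` differ from one level of theory to another?

At the saddle point the reacting atoms form a ring of five: S4, O2, C5, C9 and C3. The drawn structures say what has to happen in that ring. In the reactant, S4 carries a methyl group, O2 and the methylene carbon C3, and C3 is joined to C9, which stands in a double bond to C5, the carbon that bears the fluorinated benzene ring. In the product, S4 keeps its methyl group, O2 bridges S4 and C5, and C9 and C3 make up a terminal alkene. Thus C5-O2 forms and C3-S4 breaks. C9-C3 rises to a double bond, while C5-C9 drops to a single bond, and S4-O2 drops to a single bond as well. As drawn, from left to right, this step is a [2,3]-sigmatropic rearrangement of an allylic sulfoxide or selenoxide (the Mislow-Evans type).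

The saddle point and the minima on both sides were optimised at B3LYP-D3(BJ)/def2-SVP, and every other level is a single point on those structures. What does each other level do to the barrier? How high is the barrier at each level? What reaction energy does each level give? What follows is electronic energy at B3LYP-D3(BJ)/def2-SVP in the gas phase, with each barrier counted from the reactant at its lowest located minimum, wherever nothing else is named.

Two levels keep the basis set of the geometry's own level and differ in the functional part of the name. For the first of these, going from B3LYP-D3(BJ)/def2-SVP to B3LYP/def2-SVP//B3LYP-D3(BJ)/def2-SVP, in electronic energy in the gas phase, raises the barrier, counted from the reactant at its lowest located minimum, by 1.5 kcal/mol. For the second, going from B3LYP-D3(BJ)/def2-SVP to PBE0-D3(BJ)/def2-SVP//B3LYP-D3(BJ)/def2-SVP, in electronic energy in the gas phase, raises the barrier, counted from the reactant at its lowest located minimum, by 4.0 kcal/mol. One level keeps the functional part of the name and changes the basis set: going from B3LYP-D3(BJ)/def2-SVP to B3LYP-D3(BJ)/6-31G(d)//B3LYP-D3(BJ)/def2-SVP, in electronic energy in the gas phase, raises the barrier, counted from the reactant at its lowest located minimum, by 1.8 kcal/mol. The third functional comes with two basis sets. With the first of them, going from B3LYP-D3(BJ)/def2-SVP to ωB97X-D/6-311+G(d,p)//B3LYP-D3(BJ)/def2-SVP, in electronic energy in the gas phase, raises the barrier, counted from the reactant at its lowest located minimum, by 8.4 kcal/mol. With the second, going from B3LYP-D3(BJ)/def2-SVP to ωB97X-D/def2-TZVP//B3LYP-D3(BJ)/def2-SVP, in electronic energy in the gas phase, raises the barrier, counted from the reactant at its lowest located minimum, by 14.5 kcal/mol.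

Now the barriers themselves, in the same order. The saddle point at the geometry's own level stands at a 12.0 kcal/mol barrier at B3LYP-D3(BJ)/def2-SVP in the gas phase, in electronic energy, above the reactant at its lowest located minimum. Then comes a 13.5 kcal/mol barrier at B3LYP/def2-SVP//B3LYP-D3(BJ)/def2-SVP in the gas phase, in electronic energy, above the reactant at its lowest located minimum, and next to it stands a 16.0 kcal/mol barrier at PBE0-D3(BJ)/def2-SVP//B3LYP-D3(BJ)/def2-SVP in the gas phase, in electronic energy, above the reactant at its lowest located minimum. The changed basis set yields a 13.8 kcal/mol barrier at B3LYP-D3(BJ)/6-31G(d)//B3LYP-D3(BJ)/def2-SVP in the gas phase, in electronic energy, above the reactant at its lowest located minimum. The third functional gives a 20.4 kcal/mol barrier at ωB97X-D/6-311+G(d,p)//B3LYP-D3(BJ)/def2-SVP in the gas phase, in electronic energy, above the reactant at its lowest located minimum and a 26.5 kcal/mol barrier at ωB97X-D/def2-TZVP//B3LYP-D3(BJ)/def2-SVP in the gas phase, in electronic energy, above the reactant at its lowest located minimum.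

Now the two ends of the step. From reactant to product, the calculation has a -5.2 kcal/mol reaction energy at B3LYP-D3(BJ)/def2-SVP in the gas phase, in electronic energy, between the reactant and the product, each at its lowest located minimum. Next come a -5.7 kcal/mol reaction energy at B3LYP/def2-SVP//B3LYP-D3(BJ)/def2-SVP in the gas phase, in electronic energy, between the reactant and the product, each at its lowest located minimum and a -4.2 kcal/mol reaction energy at PBE0-D3(BJ)/def2-SVP//B3LYP-D3(BJ)/def2-SVP in the gas phase, in electronic energy, between the reactant and the product, each at its lowest located minimum. The changed basis set brings a -2.2 kcal/mol reaction energy at B3LYP-D3(BJ)/6-31G(d)//B3LYP-D3(BJ)/def2-SVP in the gas phase, in electronic energy, between the reactant and the product, each at its lowest located minimum. The remaining pair is a -3.2 kcal/mol reaction energy at ωB97X-D/6-311+G(d,p)//B3LYP-D3(BJ)/def2-SVP in the gas phase, in electronic energy, between the reactant and the product, each at its lowest located minimum and a 5.8 kcal/mol reaction energy at ωB97X-D/def2-TZVP//B3LYP-D3(BJ)/def2-SVP in the gas phase, in electronic energy, between the reactant and the product, each at its lowest located minimum.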